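Start with what the drawing gives. The diene `Cl/[CH:6]=[CH:3]/[CH:8]=[CH2:7]` carries a chlorine on C6, one end of the diene, and its other end, C7, is a plain methylene. Between them stand C3 and C8, each with one hydrogen. The other molecule, `COC(=O)[C:4](F)=[CH2:9]`, has its double bond between C4 and C9. C4 holds both the fluorine and the ester group, and C9 is a bare methylene end. So the two substituted reacting carbons can be picked out at a glance: C6 on one molecule, C4 on the other.

Whatever the pairing, two new carbon-carbon bonds form and a six-membered ring closes. Inside that ring C8-C3 rises to a double bond, while C7-C8, C3-C6 and C4-C9 each drop to a single bond. The fork lies in which ends meet. In the meta pairing C7-C4 and C6-C9 form, as in `Cl/[CH:6]=[CH:3]/[CH:8]=[CH2:7].COC(=O)[C:4](F)=[CH2:9]>>COC(=O)[C@@:4]1(F)[CH2:7][CH:8]=[CH:3][C@H:6](Cl)[CH2:9]1`, and C9 ends up between the chlorine carbon and the fluorine carbon. In the ortho pairing C7-C9 and C6-C4 form, as in `Cl/[CH:6]=[CH:3]/[CH:8]=[CH2:7].COC(=O)[C:4](F)=[CH2:9]>>COC(=O)[C@@:4]1(F)[C@H:6](Cl)[CH:3]=[CH:8][CH2:7][CH2:9]1`, and the chlorine carbon ends up bonded to the fluorine carbon. Each pairing goes by two names, exo and endo, with the same bonds in both. That makes four paths from one pair of molecules: exo meta gives `COC(=O)[C@@]1(F)CC=C[C@H](Cl)C1`, exo ortho gives `COC(=O)[C@]1(F)CCC=C[C@H]1Cl`, endo meta gives `COC(=O)[C@@]1(F)CC=C[C@@H](Cl)C1` and endo ortho gives `COC(=O)[C@@]1(F)CCC=C[C@H]1Cl`.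

The forecaster reasoned that the chlorine on C6 would donate a little through its lone pair and enlarge the orbital coefficient at C7. It reasoned that the ester group on C4 would pull electron density toward itself and leave C9 with the larger empty-orbital coefficient. The forecaster judged that C7 with C9 would be the better electronic match, and that the meta paths would pair mismatched ends. The forecaster thought that an endo ester would gain extra orbital contact with the developing pi system. The forecaster expected that endo would beat exo within each pairing, but that this margin would be smaller than the gap between ortho and meta. The forecaster expected that the barriers would rise from endo ortho through exo ortho and endo meta to exo meta.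

The level is ωB97M-V/def2-TZVP//B3LYP-D3(BJ)/def2-SVP in the gas phase and the energies are given in electronic energy, unless something else is named; a barrier is counted from the separated molecules. On the four barriers, the blind forecast that the barriers would rise in the order the endo ortho path, the exo ortho path, the endo meta path and the exo meta path stays open: the calculation does not settle it: in rising order of the barrier in electronic energy above the separated molecules at ωB97M-V/def2-TZVP//B3LYP-D3(BJ)/def2-SVP in the gas phase: the exo ortho path, 18.3 kcal/mol, and the endo ortho path, 18.6 kcal/mol, and the exo meta path, 19.1 kcal/mol, and the endo meta path, 19.2 kcal/mol, about the same. The spread across the four is a range of 0.9 kcal/mol between the lowest and the highest value of the barrier in electronic energy above the separated molecules at ωB97M-V/def2-TZVP//B3LYP-D3(BJ)/def2-SVP in the gas phase in the series.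

What do the saddle points look like? In all four the reacting atoms form a ring of six atoms, and the ester carbonyl group is s-cis to the reacting C4-C9 double bond. By bond order is meant the Wiberg bond order in the IAO basis, at B3LYP-D3(BJ)/def2-SVP. Start with the meta pairing, where the calculation has 2.35 Å for C7-C4 and 2.15 Å for C6-C9 at the transition state of the exo meta path. The two forming bonds have made 35% of their change in bond order on average. The other meta path comes to 2.36 Å for C7-C4 and 2.13 Å for C6-C9 at the transition state of the endo meta path, and the two forming bonds have made 34% of their change in bond order on average.

For the ortho pairing, C6-C4 at the transition state of the exo ortho path, 2.51 Å, is longer than C7-C9, 2.05 Å. At the transition state of the exo ortho path, C7-C9 is further along than C6-C4, and the two forming bonds have made 34% of their change in bond order on average at the transition state of the exo ortho path. On the remaining path, C7-C9 at the transition state of the endo ortho path, 2.03 Å, is shorter than C6-C4, 2.54 Å. C7-C9 is further along than C6-C4 at the transition state of the endo ortho path, and the two forming bonds have made 35% of their change in bond order on average at the transition state of the endo ortho path. As for where the saddle point sits on the way to product, the transition state is early in all four paths. Setting the four beside each other, in rising order of the synchronicity at the transition state: the endo ortho path, 0.62, and the exo ortho path, 0.66, about the same; the endo meta path, 0.80, and the exo meta path, 0.83, about the same.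

Back to the energies. For the two ortho paths, the barrier in electronic energy above the separated molecules at ωB97M-V/def2-TZVP//B3LYP-D3(BJ)/def2-SVP in the gas phase of the exo ortho path and that of the endo ortho path lie 0.3 kcal/mol apart, which counts as about the same. The exo ortho path and the endo ortho path lie too close to name a winner. Across the two exo paths, the barrier in electronic energy above the separated molecules at ωB97M-V/def2-TZVP//B3LYP-D3(BJ)/def2-SVP in the gas phase of the exo ortho path and that of the exo meta path lie 0.8 kcal/mol apart, which counts as about the same.

Past the saddle point each path ends in its ring product. For these products, in rising order of the reaction energy in electronic energy between the separate, relaxed molecules of the two sides at ωB97M-V/def2-TZVP//B3LYP-D3(BJ)/def2-SVP in the gas phase: the endo meta path, -49.3 kcal/mol, and the exo meta path, -49.2 kcal/mol, and the endo ortho path, -48.7 kcal/mol, about the same; the exo ortho path, -47.4 kcal/mol.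

One more set of barriers remains. For the meta pairing there are a barrier of 12.8 kcal/mol in electronic energy above the separated molecules at B3LYP-D3(BJ)/def2-SVP in the gas phase on the exo meta path and a barrier of 12.1 kcal/mol in electronic energy above the separated molecules at B3LYP-D3(BJ)/def2-SVP in the gas phase on the endo meta path. The ortho pairing has a barrier of 10.7 kcal/mol in electronic energy above the separated molecules at B3LYP-D3(BJ)/def2-SVP in the gas phase on the exo ortho path and a barrier of 10.2 kcal/mol in electronic energy above the separated molecules at B3LYP-D3(BJ)/def2-SVP in the gas phase on the endo ortho path.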